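In the reaction `[H]/[O+]=[C-:8]/[CH:4]1C(=O)N[C:5]1=O>>O=C1N[C:5](=O)[C:8](O)=[CH:4]1`, C5-C8 forms. C5-C4 breaks. Sorted by what happens to the bonds, this step stands with steps that start from one molecule, from a public data set, recomputed alike, in which likewise a carbon-carbon bond forms, a carbon-carbon bond breaks, a carbon-carbon single bond becomes a double bond and a carbon-oxygen double bond becomes a single bond. Membership goes by the changing bonds and by which of them share an atom, not by what else the molecule bears; the largest member has 10 non-hydrogen atoms. The reactant is built on a four-membered ring that runs from C4 through a carbonyl carbon and a nitrogen bearing hydrogen to C5 and back to C4 by the bond C5-C4. C5 is the ring's second carbonyl carbon, so the ring nitrogen stands between two carbonyl groups, and C4 is the one ring carbon without a carbonyl oxygen. C4 bears a hydrogen and, as its substituent outside the ring, C8. C8 has two neighbours, C4 and an oxygen, and is drawn doubly bonded to that oxygen with a formal negative charge on C8. The oxygen carries the formal positive charge and the one hydrogen of this group, which leaves the molecule neutral overall. C5 brings to the new bond its carbonyl oxygen and the ring nitrogen. At the saddle point the reacting atoms form a ring of three atoms. C8-C4 rises to a double bond. The product has a five-membered ring in which C8 stands between C5 and C4, with a hydroxyl group on C8, a hydrogen on C4 and no formal charges. The geometries come from B3LYP-D3(BJ)/def2-SVP; the barriers, electronic energies in the gas phase, count from the minimum at the reactant end of the path. At M06-2X/def2-TZVP this step's barrier is 11.5 kcal/mol, at ωB97M-V/def2-TZVP 12.5 kcal/mol: a move by +1.0 kcal/mol. The class's own record, 62 steps computed alike: a median move of +1.8 kcal/mol, eight of ten from +1.2 kcal/mol to +3.1 kcal/mol: this step lies under the lower end of that span. Add the class's median to a barrier at M06-2X/def2-TZVP: in eight of ten or more of these steps the sum lay within 1.3 kcal/mol of the barrier at ωB97M-V/def2-TZVP; on a next step of the class allow for as much. This step itself: 11.5 kcal/mol at M06-2X/def2-TZVP against 12.5 kcal/mol at ωB97M-V/def2-TZVP, 1.0 kcal/mol apart; with the median added 13.3 kcal/mol, 0.8 kcal/mol apart: within the allowance; that allowance is the span's longer side from the median: a step can lie beyond the end nearer the median and within the allowance. This step is itself among the 62 steps counted.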